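Which bonds have to be made and broken when `CCC[n:8]1[n:5][n:6][c:7](C)[n:1]1>>CCC[N-:8][N+:1]#[C:7]C.[N:5]#[N:6]` is read from left to right?

As drawn, from left to right, this step is a loss of dinitrogen from a 2,5-disubstituted tetrazole to a nitrile imine.

Start with the two bonds that break: C7-N6 and N8-N5. Both belong to the ring of the reactant, `CCC[n:8]1[n:5][n:6][c:7](C)[n:1]1`. That molecule is a single ring of five atoms, four nitrogens and one carbon. Go round it from the substituted nitrogen: N8 is bonded to N5, N5 to N6, N6 to C7, C7 to N1, and N1 closes the ring back to N8. Two substituents sit on this ring. N8 bears a propyl group, a straight chain of three carbons, and C7 bears a methyl group. N5, N6 and N1 bear no substituent, and all five ring atoms are drawn without a formal charge.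

As for bonds to be made, the drawn structures show no new bond between atoms that were apart in the reactant. Every bond on the right joins two atoms that are already neighbours on the left. The remaining work lies in two bonds that are already there, C7-N1 and N5-N6, and each of them is drawn as a triple bond in the products.

With C7-N6 and N8-N5 cut, the ring opens into two pieces. N5 and N6 come away as `N#N`, a molecule of two atoms with nothing else attached. The other three ring atoms form the open chain `C[C:7]#[N+:1][N-:8]CCC`, with the propyl group still on N8 and the methyl group still on C7. In this chain N1 bears a positive formal charge and N8 a negative one, and the molecule as a whole is neutral.

In this class one molecule passes through the saddle point; level, geometries and harmonic frequencies: B3LYP-D3(BJ)/def2-SVP; an ideal gas, 298.15 K, 1 atm; barriers count from the minimum at the reactant end of the path.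

The Gibbs free energy of activation is the electronic barrier plus the changes in zero-point energy and thermal enthalpy, plus the entropy term, which is minus the temperature times the change in entropy.

A correction of -4.3 kcal/mol leads from 44.8 kcal/mol in electronic energy to 40.5 kcal/mol in free energy.

One molecule keeps its translation and nearly all its rotation: the entropy term alone comes to -1.2 kcal/mol.

Over 56 counted reactions of the class: a median of -4.3 kcal/mol, -4.9 kcal/mol to -3.9 kcal/mol for four in five; here it lies inside that range.

For a further reaction of the class: its electronic barrier less 4.3 kcal/mol, margin 0.6 kcal/mol: enough in at least four of five counted reactions.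

For this reaction the median correction gives 40.5 kcal/mol, the computed barrier 40.5 kcal/mol: a gap of 0.0 kcal/mol, inside the margin.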